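Which groups sit on the atoms that react? The drawing has to answer that: `Br[C:7]([CH:6]=[CH2:8])=[CH2:3].COC(C[CH:9]=[O:1])OC>>COC(C[C@@H:9]1[CH2:3][C:7](Br)=[CH:6][CH2:8][O:1]1)OC`. The bromine sits on C7, an inner carbon of the four-carbon chain, and C3 next to it is a methylene end. The other inner carbon, C6, bears a hydrogen and is joined to C8, the second methylene end. In the other molecule, C9 is the aldehyde carbon, double-bonded to O1. It bears a methylene group, and that group is joined to a carbon with two methoxy groups.

The step drawn here, read from left to right, is a hetero-Diels-Alder reaction of a diene with a heterodienophile.

Which bonds have to change? C3-C9 forms, and C8-O1 forms. C9-O1 drops to a single bond, C3-C7 drops to a single bond, C6-C8 drops to a single bond, and C7-C6 rises to a double bond. At the transition state the reacting atoms form a ring of six atoms, on an exo path.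

What should the climb cost? The forecaster reasoned that an aldehyde carbonyl was a poorer partner than an activated alkene. It reasoned that the barrier would stand above that of an all-carbon cycloaddition in the gas phase with no acid catalyst. The forecaster thought that the bromine on C7 would make the diene somewhat poorer in electrons. The forecaster assumed that the diene would pay a small cost to reach a cis-like conformation. And what of the end of the path? The forecaster expected a negative reaction energy because a carbon-oxygen double bond and two carbon-carbon double bonds would give way to single bonds and one new double bond. It reasoned that the strong carbonyl pi bond would make the release smaller than in an all-carbon cycloaddition.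

What does a quoted energy refer to? Unless the sentence names something else, read every energy as electronic energy at ωB97M-V/def2-TZVP on geometries from B3LYP-D3(BJ)/def2-SVP in the gas phase and every barrier as measured from the separated molecules.

How high is the saddle point? The calculation finds a 25.6 kcal/mol barrier above the separated molecules, in electronic energy at ωB97M-V/def2-TZVP//B3LYP-D3(BJ)/def2-SVP in the gas phase. The blind forecast of 30.0 kcal/mol for the barrier in electronic energy above the separated molecules at ωB97M-V/def2-TZVP//B3LYP-D3(BJ)/def2-SVP in the gas phase lies 4.4 kcal/mol over the calculated value.

From where is the climb counted? The two partners can also sit together in a complex, a minimum of its own. From that complex the climb comes out as a 28.6 kcal/mol barrier above the complex of the two partners, in electronic energy at ωB97M-V/def2-TZVP//B3LYP-D3(BJ)/def2-SVP in the gas phase. How far apart do the two zeros lie? Counted from the complex of the two partners the barrier in electronic energy at B3LYP-D3(BJ)/def2-SVP in the gas phase is 4.2 kcal/mol higher than counted from the separated molecules. The depth of the complex is no sharp number here: in a double-zeta basis close partners borrow each other's basis functions, and that lowers both the complex and the transition state by a few kcal/mol against the separated molecules.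

Now hold the geometries fixed and ask what the choice of method does to the saddle point. On the geometries optimised at B3LYP-D3(BJ)/def2-SVP, the saddle point's and those of the minima on both sides, the barrier in electronic energy above the separated molecules in the gas phase comes to 20.7 kcal/mol at B3LYP-D3(BJ)/def2-SVP, 23.5 kcal/mol at B3LYP-D3(BJ)/def2-TZVP, 19.0 kcal/mol at PBE0-D3(BJ)/def2-SVP, 20.6 kcal/mol at PBE0-D3(BJ)/def2-TZVP and 25.6 kcal/mol at ωB97M-V/def2-TZVP.

How far does each change move the value? Keeping the functional and changing the basis comes next. In electronic energy in the gas phase, the change from B3LYP-D3(BJ)/def2-SVP to B3LYP-D3(BJ)/def2-TZVP//B3LYP-D3(BJ)/def2-SVP raises the barrier, counted from the separated molecules, by 2.8 kcal/mol. Then the functional changes and the basis stays. In electronic energy in the gas phase, the change from B3LYP-D3(BJ)/def2-SVP to PBE0-D3(BJ)/def2-SVP//B3LYP-D3(BJ)/def2-SVP lowers the barrier, counted from the separated molecules, by 1.7 kcal/mol. Changing both at once is the remaining case. In electronic energy in the gas phase, the change from B3LYP-D3(BJ)/def2-SVP to PBE0-D3(BJ)/def2-TZVP//B3LYP-D3(BJ)/def2-SVP moves the barrier, counted from the separated molecules, by 0.1 kcal/mol: the two values count as about the same.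

Where does the step lead? The path ends at the product `COC(C[C@@H]1CC(Br)=CCO1)OC`. The path has a reaction energy that comes to -27.4 kcal/mol between the minima at the two ends of the path, in electronic energy at ωB97M-V/def2-TZVP//B3LYP-D3(BJ)/def2-SVP in the gas phase. The same path has a reaction energy that comes to -25.5 kcal/mol between the minima at the two ends of the path, in electronic energy at B3LYP-D3(BJ)/def2-SVP in the gas phase. The step has a reaction energy that comes to -30.4 kcal/mol between the separate, relaxed molecules of the two sides, in electronic energy at ωB97M-V/def2-TZVP//B3LYP-D3(BJ)/def2-SVP in the gas phase. The blind forecast of -21.0 kcal/mol for the reaction energy in electronic energy between the separate, relaxed molecules of the two sides at ωB97M-V/def2-TZVP//B3LYP-D3(BJ)/def2-SVP in the gas phase lies 9.4 kcal/mol over the calculated value.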